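`O=C1CC[N+:5](=[CH2:7])[N-:1]1.C[C:3](CO)=[CH2:2]>>C[C@:3]1(CO)[CH2:7][N:5]2CCC(=O)[N:1]2[CH2:2]1`

`O=C1CC[N+:5](=[CH2:7])[N-:1]1.CO[C:3](C)=[CH2:2]>>CO[C@:3]1(C)[CH2:7][N:5]2CCC(=O)[N:1]2[CH2:2]1`

The two reactions drawn here belong to one class: read from left to right, each is a 1,3-dipolar cycloaddition of an azomethine imine to an alkene.

The hydroxymethyl member and the methoxy member differ in one group, and that group stands on C3 of the alkene: the hydroxymethyl member bears a hydroxymethyl group there, the methoxy member a methoxy group. In both alkenes C3 also carries a methyl group, and C2 is an unsubstituted methylene end. The azomethine imine is the same molecule in both members: a five-membered ring of N1, N5, two methylene carbons and a carbonyl carbon, with the carbonyl carbon bonded to N1. N1 carries the formal negative charge; N5 carries the formal positive charge and is doubly bonded to C7, a methylene carbon outside the ring. In both reactions C7-C3 forms and N1-C2 forms. C7-N5 drops to a single bond, C3-C2 drops to a single bond, and no bond breaks as drawn. The varied group thus sits directly on an atom that gains a bond. Each product is a neutral bicycle: a new five-membered ring of C3, C7, N5, N1 and C2 shares N1 and N5 with the original ring, and C3 keeps its methyl group and the varied group.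

The zero of both barriers is the separated molecules; no lower barrier is named where the two lie within 1.0 kcal/mol; each structure is the one optimised in the gas phase, with the solvent model added by a single-point calculation; every barrier below is an electronic energy at B3LYP-D3(BJ)/def2-SVP. For the hydroxymethyl member the barrier in the gas phase is 7.9 kcal/mol, for the methoxy member it is 14.5 kcal/mol; the hydroxymethyl member's is the lower by 6.6 kcal/mol. The barriers in a conductor-like polarizable continuum model of acetonitrile are 13.0 kcal/mol for the hydroxymethyl member and 19.6 kcal/mol for the methoxy member, a gap of 6.6 kcal/mol with the hydroxymethyl member as the lower. The hydroxymethyl member's barrier moves by +5.1 kcal/mol from the gas phase to the conductor-like model of acetonitrile, the methoxy member's by +5.1 kcal/mol; the gap, the methoxy member's barrier less the hydroxymethyl member's, stays at +6.6 kcal/mol: unchanged to the tenth. With 105 pairs of 134 reactions of this class counted, 4.1 kcal/mol is the median size of a barrier's move and 0.8 kcal/mol that of a gap's; eight of ten gaps move by 1.4 kcal/mol or less; of the 79 pairs with a called gap in the gas phase the order is the same in the conductor-like model of acetonitrile for 64, the other way round for none and too close to call for 15; this pair is one of those counted. If a further pair of this class is in question, the gap in the conductor-like model of acetonitrile is estimated as the gap in the gas phase, plus or minus 1.4 kcal/mol in eight cases of ten; against a gap's 0.8 kcal/mol, a barrier's own median move is 4.1 kcal/mol: twice as much or more; how true the continuum model is lies outside these numbers. This pair's own move of the gap, 0.0 kcal/mol, lies within the 1.4 kcal/mol that covers eight cases of ten; the hydroxymethyl member has the lower barrier in the gas phase and in the conductor-like model of acetonitrile alike: the order holds.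

How often such an estimate holds was counted on some computed cases of the class; for further cases it may hold less often.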